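Start with the alkene, `C[C:5](C)=[CH:6][N+](=O)[O-]`. C6 bears the nitro group and one hydrogen. C5, the other end of the double bond, bears two methyl groups and no hydrogen. The partner is nitrous oxide, `[N-:4]=[N+:7]=[O:3]`, a chain of three atoms with N7 in the middle, N4 at one end and O3 at the other. As drawn, N4 has the formal negative charge and N7 the formal positive charge. The ends of the chain carry no groups at all; every substituent in this reaction sits on the alkene.

The two ends of the chain can meet the two ends of the double bond in two ways, and each way closes a ring of five atoms. The first path goes by the name nitro-bearing carbon at oxygen: `[N-:4]=[N+:7]=[O:3].C[C:5](C)=[CH:6][N+](=O)[O-]>>C[C:5]1(C)[N:4]=[N:7][O:3][C@@H:6]1[N+](=O)[O-]`. Here O3-C6 forms and N4-C5 forms. The second goes by the name nitro-bearing carbon at nitrogen: `[N-:4]=[N+:7]=[O:3].C[C:5](C)=[CH:6][N+](=O)[O-]>>C[C:5]1(C)[O:3][N:7]=[N:4][C@H:6]1[N+](=O)[O-]`. Here O3-C5 forms and N4-C6 forms. On either path C5-C6 drops to a single bond and O3-N7 drops to a single bond. So the same atoms end up in the ring; the two rings differ in which alkene carbon is tied to oxygen and which to nitrogen.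

The forecaster reasoned, probably mistakenly, that N4 would be the nucleophilic end of the chain and that O3 would be the electrophilic end; in nitrous oxide the oxygen is usually the nucleophilic end and the terminal nitrogen the electrophilic one. The forecaster reasoned that the nitro group would make C5 the electrophilic carbon, and that C6 would take up negative charge once a nucleophile had added at C5. It argued that the natural pairing would therefore put N4 on C5 and O3 on C6. The second path would then be a mismatch, with each end of the chain on the wrong carbon. The forecaster thought that the two methyl groups on C5 would charge a price for a new bond at that carbon, but it expected that the electronic preference would outweigh that price. The forecaster expected that the nitro-bearing carbon at oxygen path would have the lower barrier. The forecaster guessed a size for the gap as well.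

The level is ωB97M-V/def2-TZVP//B3LYP-D3(BJ)/def2-SVP in the gas phase, the energies are given in electronic energy and a barrier is counted from the separated molecules, unless something else is named. On the question of the two barriers, the blind forecast that the nitro-bearing carbon at oxygen path would have the lower barrier does not hold: the barrier in electronic energy above the separated molecules at ωB97M-V/def2-TZVP//B3LYP-D3(BJ)/def2-SVP in the gas phase on the nitro-bearing carbon at oxygen path, 33.5 kcal/mol, is higher than that on the nitro-bearing carbon at nitrogen path, 30.1 kcal/mol. The size of the separation comes next: the blind forecast of 3.0 kcal/mol for the gap by which the nitro-bearing carbon at oxygen path would lie below the other, both barriers taken in electronic energy above the separated molecules at ωB97M-V/def2-TZVP//B3LYP-D3(BJ)/def2-SVP in the gas phase, came out 6.4 kcal/mol too large.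

Set side by side, the barrier in electronic energy above the separated molecules at ωB97M-V/def2-TZVP//B3LYP-D3(BJ)/def2-SVP in the gas phase of the nitro-bearing carbon at nitrogen path lies 3.4 kcal/mol below that of the nitro-bearing carbon at oxygen path. The nitro-bearing carbon at nitrogen path is favoured over the nitro-bearing carbon at oxygen path, of the paths computed.

Now to the far end of each path, the rings themselves. The first path gives `CC1(C)N=NO[C@@H]1[N+](=O)[O-]`, with the nitro-bearing carbon bonded to the ring oxygen and the dimethyl carbon bonded to a ring nitrogen. The second gives `CC1(C)ON=N[C@H]1[N+](=O)[O-]`, with the nitro-bearing carbon bonded to a ring nitrogen and the dimethyl carbon bonded to the ring oxygen. On reaction energy, the reaction energy in electronic energy between the separate, relaxed molecules of the two sides at ωB97M-V/def2-TZVP//B3LYP-D3(BJ)/def2-SVP in the gas phase on the nitro-bearing carbon at oxygen path, -13.3 kcal/mol, is lower than that on the nitro-bearing carbon at nitrogen path, -9.5 kcal/mol.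

Back to the saddle points, where the reacting atoms form a ring of five atoms on each path. For what follows, by bond order is meant the Wiberg bond order in the IAO basis, by charge the IAO charge, at B3LYP-D3(BJ)/def2-SVP. The transition state is central in both paths. The two paths are about the same in the mean share of their change in bond order that the two forming bonds have made and the charge on N4, all at the transition state.

What differs first is synchronicity: the synchronicity at the transition state of the nitro-bearing carbon at oxygen path, 0.83, is smaller than that at the transition state of the nitro-bearing carbon at nitrogen path, 0.93. Then comes the oxygen of the chain: the charge on O3 at the transition state of the nitro-bearing carbon at oxygen path, -0.26 e, is more positive than that at the transition state of the nitro-bearing carbon at nitrogen path, -0.29 e. The two alkene carbons are the next atoms to read. The calculation has a charge of -0.05 e on C6 at the transition state of the nitro-bearing carbon at oxygen path beside a charge of 0.06 e on C5. For comparison, the optimised structure on the other path carries a charge of 0.13 e on C5 at the transition state of the nitro-bearing carbon at nitrogen path and a charge of -0.11 e on C6.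

One more pair of barriers remains, from the method that gave the geometries. The barrier in electronic energy above the separated molecules at B3LYP-D3(BJ)/def2-SVP in the gas phase on the nitro-bearing carbon at oxygen path, 29.1 kcal/mol, is higher than that on the nitro-bearing carbon at nitrogen path, 25.8 kcal/mol.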